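Start with the bonds that have to be made and broken in `CC(C)(C)[C:6]1=[CH:7][C@@H:5](C)[C:1](=[O:8])[CH2:3]1>>CC(C)(C)[C:6](/[CH:7]=[CH:5]/C)=[CH2:3].[C-:1]#[O+:8]`. C5-C1 breaks and C3-C1 breaks, and these are the two ring bonds of the carbonyl carbon C1. C5-C7 rises to a double bond, C6-C3 rises to a double bond, and C7-C6 drops to a single bond. C1-O8 rises to a triple bond, and that carbon and its oxygen leave as carbon monoxide. The ring has five atoms. The methyl group on C5 and the tert-butyl group on C6 come through unchanged. The step drawn here, read from left to right, is a cheletropic loss of carbon monoxide from a cyclic ketone to a diene.

So what do you want to know? How high is the saddle point of this step? From which point do you count that height? And how far does the number move when you change the level and keep the geometries?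

For this case, the level is ωB97M-V/def2-TZVP//B3LYP-D3(BJ)/def2-SVP in the gas phase and the energies are given in electronic energy, unless something else is named; a barrier is counted from the reactant at its lowest located minimum. How high, then? The calculation finds a barrier of 56.5 kcal/mol in electronic energy above the reactant at its lowest located minimum at ωB97M-V/def2-TZVP//B3LYP-D3(BJ)/def2-SVP in the gas phase.

Is there a second place to start? Yes. Follow the path down from the saddle point towards the reactant and you reach a minimum at that end, and this minimum is a zero of its own. Started from there, the step has a barrier of 56.5 kcal/mol in electronic energy above the minimum at the reactant end of the path at ωB97M-V/def2-TZVP//B3LYP-D3(BJ)/def2-SVP in the gas phase.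

Now change the level. You keep the same structures and evaluate their energies again. What do you get? On the geometries optimised at B3LYP-D3(BJ)/def2-SVP, the saddle point's and those of the minima on both sides, the barrier in electronic energy above the reactant at its lowest located minimum in the gas phase comes to 53.5 kcal/mol at B3LYP-D3(BJ)/def2-SVP, 54.1 kcal/mol at M06-2X/def2-TZVP, 57.0 kcal/mol at PBE0-D3(BJ)/def2-TZVP, 59.1 kcal/mol at ωB97X-D/6-311+G(d,p) and 56.5 kcal/mol at ωB97M-V/def2-TZVP.

Now hold each one against the level that produced the geometries, and go through them one at a time. In electronic energy in the gas phase, the change from B3LYP-D3(BJ)/def2-SVP to M06-2X/def2-TZVP//B3LYP-D3(BJ)/def2-SVP moves the barrier, counted from the reactant at its lowest located minimum, by 0.6 kcal/mol, which counts as about the same. Next, in electronic energy in the gas phase, the change from B3LYP-D3(BJ)/def2-SVP to PBE0-D3(BJ)/def2-TZVP//B3LYP-D3(BJ)/def2-SVP raises the barrier, counted from the reactant at its lowest located minimum, by 3.5 kcal/mol. Then, in electronic energy in the gas phase, the change from B3LYP-D3(BJ)/def2-SVP to ωB97X-D/6-311+G(d,p)//B3LYP-D3(BJ)/def2-SVP raises the barrier, counted from the reactant at its lowest located minimum, by 5.6 kcal/mol.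

Where does the step lead? You arrive at the diene and a molecule of carbon monoxide, and one question remains: what separates the two ends of the path? The path closes with a reaction energy in electronic energy between the minima at the two ends of the path at B3LYP-D3(BJ)/def2-SVP in the gas phase that comes to 29.2 kcal/mol. Beside it stands a reaction energy in electronic energy between the minima at the two ends of the path at ωB97M-V/def2-TZVP//B3LYP-D3(BJ)/def2-SVP in the gas phase that comes to 25.2 kcal/mol.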